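Note to self: what "the barrier" means for this one step.

What sits where in `CO[c:5]1o[cH:3][cH:4][cH:1]1.CN(C)C(=O)C[CH:8]=[O:6]>>CO[C@:5]12O[C@H:3]([CH:4]=[CH:1]1)[C@@H:8](CC(=O)N(C)C)[O:6]2`: C5 carries the methoxy group and stands next to the ring oxygen. C3 is the ring carbon on the other side of that oxygen, and C4 and C1 complete the ring of five atoms. In the other molecule, C8 is the aldehyde carbon and O6 its oxygen, and a methylene links C8 to the dimethylamide group. Two bonds form, C3-C8 and C5-O6. C4-C1 rises to a double bond, while C3-C4, C1-C5 and C8-O6 each drop to a single bond. The transition state is exo, and its reacting atoms form a ring of six atoms.

As drawn, from left to right, this step is a hetero-Diels-Alder reaction of a diene with a heterodienophile.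

The forecaster reasoned that the aldehyde would be a poorly activated partner, since C8 carries only an alkyl chain ending in an amide. It reasoned that no acid or catalyst would be there to help. The forecaster argued that giving up the delocalization of the ring would carry an intrinsic cost. The forecaster concluded that these costs would set the height of the barrier. For the reaction energy, the forecaster reasoned that losing that delocalization would eat into the energy of the two new sigma bonds. It reasoned that a carbonyl would gain less here than an alkene would. It judged that oxygen lone pairs at C5 would pay part of this back and keep the product under the separated molecules.

Time for numbers. The level is ωB97M-V/def2-TZVP//B3LYP-D3(BJ)/def2-SVP in the gas phase, the energies are given in electronic energy and a barrier is counted from the separated molecules, unless something else is named. For this saddle point the calculation gives an 11.7 kcal/mol barrier above the separated molecules, in electronic energy at ωB97M-V/def2-TZVP//B3LYP-D3(BJ)/def2-SVP in the gas phase. The blind forecast of 27.0 kcal/mol for the barrier in electronic energy above the separated molecules at ωB97M-V/def2-TZVP//B3LYP-D3(BJ)/def2-SVP in the gas phase lies 15.3 kcal/mol over the calculated value.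

The separated molecules are one possible zero, and the complex is another. The same saddle point also carries a 17.0 kcal/mol barrier above the complex of the two partners, in electronic energy at ωB97M-V/def2-TZVP//B3LYP-D3(BJ)/def2-SVP in the gas phase. How far apart do the two zeros lie for the optimised structures? Counted from the complex of the two partners the barrier in electronic energy at B3LYP-D3(BJ)/def2-SVP in the gas phase is 9.0 kcal/mol higher than counted from the separated molecules. One caution: in a basis of this size each partner borrows the other's basis functions once the two are close, which lowers the complex and the transition state by a few kcal/mol against the separated molecules (basis-set superposition).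

Next question: what happens when the geometries stay and the energy method changes? One set of structures, the saddle point and the minima on both sides as optimised at B3LYP-D3(BJ)/def2-SVP, gives a barrier in electronic energy above the separated molecules in the gas phase of 8.8 kcal/mol at B3LYP-D3(BJ)/def2-SVP, 14.1 kcal/mol at B3LYP-D3(BJ)/def2-TZVP, 14.0 kcal/mol at M06-2X/def2-TZVP, 5.8 kcal/mol at PBE0-D3(BJ)/def2-SVP and 11.7 kcal/mol at ωB97M-V/def2-TZVP. Written as shifts, with B3LYP-D3(BJ)/def2-SVP as the reference, B3LYP-D3(BJ)/def2-TZVP//B3LYP-D3(BJ)/def2-SVP gives a barrier, counted from the separated molecules, that is 5.3 kcal/mol higher, in electronic energy in the gas phase. Next in line, with B3LYP-D3(BJ)/def2-SVP as the reference, M06-2X/def2-TZVP//B3LYP-D3(BJ)/def2-SVP gives a barrier, counted from the separated molecules, that is 5.2 kcal/mol higher, in electronic energy in the gas phase. Third, with B3LYP-D3(BJ)/def2-SVP as the reference, PBE0-D3(BJ)/def2-SVP//B3LYP-D3(BJ)/def2-SVP gives a barrier, counted from the separated molecules, that is 3.0 kcal/mol lower, in electronic energy in the gas phase.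

Last come the continuum solvents: two solvents, two models each. Taking the first solvent, at B3LYP-D3(BJ)/def2-SVP, in electronic energy, a conductor-like polarizable continuum model of acetonitrile in place of the gas phase moves the barrier, counted from the separated molecules, by 0.8 kcal/mol: the two values count as about the same; at B3LYP-D3(BJ)/def2-SVP, in electronic energy, the SMD (solvation model based on density) continuum model of acetonitrile in place of the gas phase raises the barrier, counted from the separated molecules, by 1.3 kcal/mol. With the second solvent, at B3LYP-D3(BJ)/def2-SVP, in electronic energy, a conductor-like polarizable continuum model of toluene in place of the gas phase moves the barrier, counted from the separated molecules, by 0.5 kcal/mol: the two values count as about the same; at B3LYP-D3(BJ)/def2-SVP, in electronic energy, the SMD (solvation model based on density) continuum model of toluene in place of the gas phase raises the barrier, counted from the separated molecules, by 1.1 kcal/mol.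

Now to where the step leads. The step ends with a -7.9 kcal/mol reaction energy between the separate, relaxed molecules of the two sides, in electronic energy at ωB97M-V/def2-TZVP//B3LYP-D3(BJ)/def2-SVP in the gas phase. On the energy of the whole step, the blind forecast of -8.0 kcal/mol for the reaction energy in electronic energy between the separate, relaxed molecules of the two sides at ωB97M-V/def2-TZVP//B3LYP-D3(BJ)/def2-SVP in the gas phase lies 0.1 kcal/mol under the calculated value and counts as a hit. The path itself shows a -2.6 kcal/mol reaction energy between the minima at the two ends of the path, in electronic energy at ωB97M-V/def2-TZVP//B3LYP-D3(BJ)/def2-SVP in the gas phase. The geometry's own method shows a 4.9 kcal/mol reaction energy between the minima at the two ends of the path, in electronic energy at B3LYP-D3(BJ)/def2-SVP in the gas phase.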